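How much does the barrier of this step depend on the kind of calculation, and what do I allow for on a next step like it?

Let us read the groups off the drawing, which carries labels on the reacting atoms: `[CH:9]#[N+:6][S-:4].C[C:5](C)=[CH:1]c1cccc(Cl)c1>>C[C:5]1(C)[CH:9]=[N:6][S:4][C@H:1]1c1cccc(Cl)c1`. As drawn, from left to right, this step is a 1,3-dipolar cycloaddition of a nitrile sulfide to an alkene.

Take the nitrile sulfide. It is a chain of three heavy atoms: C9, N6 and S4. C9 carries one hydrogen and no other group, and a triple bond ties it to N6. N6 bears the formal positive charge, and S4, at the other end of the chain, bears the formal negative charge, with a single bond between nitrogen and sulfur.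

Now take the alkene. Its double bond is C5-C1, and its two ends differ. C5 carries two methyl groups and no hydrogen. C1 carries one hydrogen and a benzene ring, and that ring has a chlorine meta to the point of attachment.

Two bonds form in this step. C9-C5 joins the hydrogen-bearing carbon of the nitrile sulfide to the dimethyl carbon of the alkene, and S4-C1 joins the sulfur to the carbon that bears the chlorophenyl group. C9-N6 is triple in the reactant and double in the product, and C5-C1 drops to a single bond.

New in the product is a five-membered ring of C5, C9, N6, S4 and C1, neutral as drawn. C9 keeps its hydrogen, C5 keeps both methyl groups, and C1 is now a stereocentre bearing sulfur, hydrogen, the chlorophenyl group and C5.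

Geometries from B3LYP-D3(BJ)/def2-SVP; on them electronic energies in the gas phase, barriers from the separated molecules. The barrier of this step: 13.0 kcal/mol at M06-2X/def2-TZVP; 11.9 kcal/mol at ωB97M-V/def2-TZVP; the move, -1.1 kcal/mol. Among the 453 steps of its class computed alike the median move is -1.4 kcal/mol; between -2.0 kcal/mol and -0.9 kcal/mol lie eight of ten: this step lies inside that span. For a next step of this class computed alike: add the class's median to the barrier at M06-2X/def2-TZVP and allow for 0.6 kcal/mol: so near the sum came to the barrier at ωB97M-V/def2-TZVP in eight of ten or more of these steps. On this step itself 13.0 kcal/mol with the median added gives 11.6 kcal/mol, 0.3 kcal/mol from the 11.9 kcal/mol at ωB97M-V/def2-TZVP: within that allowance.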